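Note to self: start with what sits on the reacting atoms. The step as drawn is `C=C[N:8]=[N+:6]=[N-:9].CCOC[C:5]#[CH:2]>>C=C[n:8]1[n:6][n:9][cH:2][c:5]1COCC`. N8 carries the vinyl group and is bonded to N6, which carries the formal positive charge, while N9 at the end of the chain carries the negative one. C5 and C2 are the two alkyne carbons: C5 bears the ethoxymethyl group and C2 bears a hydrogen. N8-C5 and N9-C2 are the two bonds that form. The product ring has five atoms. In the product the vinyl group on N8 and the ethoxymethyl group on C5 are neighbours.

The step drawn here, read from left to right, is a 1,3-dipolar cycloaddition of an azide to an alkyne.

From these structures one would expect a slow addition. The forecaster reasoned that the alkyne was unactivated and that the azide was only a modest dipole. The vinyl group on N8 should conjugate with the azide and bring the barrier down slightly. The ethoxymethyl group was thought to do little electronically. The two groups ending up side by side should push the barrier up somewhat. For the reaction energy, the forecaster reasoned that two pi bonds were traded for two sigma bonds. It expected the new ring and the conjugation of the vinyl group with it to add further stabilization.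

Now to the calculation: here the level is ωB97M-V/def2-TZVP//B3LYP-D3(BJ)/def2-SVP in the gas phase, energies are told in electronic energy and a barrier is measured from the separated molecules, save where something else is named. The saddle point stands at a barrier of 17.4 kcal/mol above the separated molecules, in electronic energy at ωB97M-V/def2-TZVP//B3LYP-D3(BJ)/def2-SVP in the gas phase. The blind forecast of 24.0 kcal/mol for the barrier in electronic energy above the separated molecules at ωB97M-V/def2-TZVP//B3LYP-D3(BJ)/def2-SVP in the gas phase came out 6.6 kcal/mol too high.

Next on the ladder comes a barrier of 18.2 kcal/mol above the separated molecules, in electronic energy with zero-point energy at ωB97M-V/def2-TZVP//B3LYP-D3(BJ)/def2-SVP in the gas phase. Then there is a barrier of 17.8 kcal/mol above the separated molecules, in enthalpy at ωB97M-V/def2-TZVP//B3LYP-D3(BJ)/def2-SVP in the gas phase.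

The free energy of activation is the free-energy difference between the transition state and the chosen starting point, the quantity that enters a rate constant. The harmonic treatment comes to a barrier of 30.3 kcal/mol above the separated molecules, in free energy (harmonic, 1 atm) at ωB97M-V/def2-TZVP//B3LYP-D3(BJ)/def2-SVP in the gas phase. Treating the low modes after Grimme gives a barrier of 31.3 kcal/mol above the separated molecules, in free energy (low modes after Grimme, 1 atm) at ωB97M-V/def2-TZVP//B3LYP-D3(BJ)/def2-SVP in the gas phase. The other standard state brings a barrier of 28.4 kcal/mol above the separated molecules, in free energy (harmonic, 1 M) at ωB97M-V/def2-TZVP//B3LYP-D3(BJ)/def2-SVP in the gas phase. With the low modes after Grimme, that standard state gives a barrier of 29.4 kcal/mol above the separated molecules, in free energy (low modes after Grimme, 1 M) at ωB97M-V/def2-TZVP//B3LYP-D3(BJ)/def2-SVP in the gas phase.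

Everything so far counts from the separated molecules. The other zero is the complex of the two partners, the minimum at the reactant end of the path. The same saddle point then stands at a barrier of 22.0 kcal/mol above the complex of the two partners, in electronic energy at ωB97M-V/def2-TZVP//B3LYP-D3(BJ)/def2-SVP in the gas phase. Its free-energy counterpart with the Grimme low modes is a barrier of 23.7 kcal/mol above the complex of the two partners, in free energy (low modes after Grimme, 1 atm) at ωB97M-V/def2-TZVP//B3LYP-D3(BJ)/def2-SVP in the gas phase.

How far apart do the two zeros lie? Counted from the complex of the two partners the barrier in electronic energy at B3LYP-D3(BJ)/def2-SVP in the gas phase is 6.6 kcal/mol higher than counted from the separated molecules. The depth of the complex is no sharp number here: in a double-zeta basis close partners borrow each other's basis functions, and that lowers both the complex and the transition state by a few kcal/mol against the separated molecules.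

Now the far end of the step. The path ends with a reaction energy that comes to -69.3 kcal/mol between the minima at the two ends of the path, in electronic energy at ωB97M-V/def2-TZVP//B3LYP-D3(BJ)/def2-SVP in the gas phase. The geometry level has a reaction energy that comes to -68.1 kcal/mol between the minima at the two ends of the path, in electronic energy at B3LYP-D3(BJ)/def2-SVP in the gas phase. The separated species give a reaction energy that comes to -73.9 kcal/mol between the separate, relaxed molecules of the two sides, in electronic energy at ωB97M-V/def2-TZVP//B3LYP-D3(BJ)/def2-SVP in the gas phase. The blind forecast of -60.0 kcal/mol for the reaction energy in electronic energy between the separate, relaxed molecules of the two sides at ωB97M-V/def2-TZVP//B3LYP-D3(BJ)/def2-SVP in the gas phase came out 13.9 kcal/mol too high.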